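Start with the drawing: `CO[C@@:10]12[CH:7]=[CH:3][C@@H:6]([CH2:5][CH2:1]1)[C:11](C#N)=[C:4]2C>>CO[c:10]1[cH:7][cH:3][cH:6][c:11](C#N)[c:4]1C.[CH2:5]=[CH2:1]`. What sits on the reacting atoms? C10 carries a methoxy group and is joined to C1, C4 and C7. Its neighbour C4 bears a methyl group, and C4 is drawn double to C11, which bears a cyano group. C11 is joined to C6, a bridgehead with one hydrogen. C5 and C1 are the two methylene carbons of the saturated bridge, and C7 and C3 form the other bridge, drawn as a double bond. Which bonds have to go? C10-C1 and C6-C5 break, and the saturated bridge leaves as ethylene.

As drawn, from left to right, this step is a retro-Diels-Alder loss of an alkene from a bicyclooctadiene to an arene.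

What would you expect from the structures alone? The barrier should reflect the stretching of two carbon-carbon single bonds. The forecaster reasoned that the methoxy group would stabilise positive charge at C10 and, mistakenly, that the cyano group would take up negative charge at C6 (a cyano group on C11 is not conjugated with that charge and could help only inductively). It expected this pairing to bring the barrier below that of an unsubstituted bicyclooctadiene. The forecaster reasoned that the new benzene ring should more than pay for the broken bonds, and it judged that release from the rigid bicyclic frame would add to this. Electronic energy alone should therefore leave the reaction clearly downhill.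

Let us fix the terms: here the level is ωB97M-V/def2-TZVP//B3LYP-D3(BJ)/def2-SVP in the gas phase, energies are told in electronic energy and a barrier is measured from the reactant at its lowest located minimum, save where something else is named. How high is the climb? The calculation finds a barrier that comes to 33.7 kcal/mol in electronic energy above the reactant at its lowest located minimum at ωB97M-V/def2-TZVP//B3LYP-D3(BJ)/def2-SVP in the gas phase. The blind forecast of 35.0 kcal/mol for the barrier in electronic energy above the reactant at its lowest located minimum at ωB97M-V/def2-TZVP//B3LYP-D3(BJ)/def2-SVP in the gas phase proved 1.3 kcal/mol too high, which counts as a hit.

From where do you count? A second zero is available, and from it the path shows a barrier that comes to 33.7 kcal/mol in electronic energy above the minimum at the reactant end of the path at ωB97M-V/def2-TZVP//B3LYP-D3(BJ)/def2-SVP in the gas phase.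

What if you change the level? The barrier in electronic energy above the reactant at its lowest located minimum in the gas phase, always with the saddle point and the minima on both sides as optimised at B3LYP-D3(BJ)/def2-SVP, comes to 26.8 kcal/mol at B3LYP-D3(BJ)/def2-SVP, 27.8 kcal/mol at B3LYP/6-31G(d), 30.5 kcal/mol at M06-2X/def2-TZVP, 34.0 kcal/mol at ωB97X-D/6-311+G(d,p) and 33.7 kcal/mol at ωB97M-V/def2-TZVP. Take the first comparison with the level of the geometries: set against B3LYP-D3(BJ)/def2-SVP, M06-2X/def2-TZVP//B3LYP-D3(BJ)/def2-SVP raises the barrier, counted from the reactant at its lowest located minimum, by 3.7 kcal/mol; both barriers are in electronic energy in the gas phase. Next comes the second comparison: set against B3LYP-D3(BJ)/def2-SVP, ωB97X-D/6-311+G(d,p)//B3LYP-D3(BJ)/def2-SVP raises the barrier, counted from the reactant at its lowest located minimum, by 7.2 kcal/mol; both barriers are in electronic energy in the gas phase.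

Finally, put a continuum around the molecule. The barrier, counted from the reactant at its lowest located minimum, moves by 0.5 kcal/mol on the way from the gas phase into a conductor-like polarizable continuum model of acetonitrile, at B3LYP-D3(BJ)/def2-SVP, in electronic energy: the two values count as about the same. The barrier, counted from the reactant at its lowest located minimum, moves by 0.1 kcal/mol on the way from the gas phase into the SMD (solvation model based on density) continuum model of acetonitrile, at B3LYP-D3(BJ)/def2-SVP, in electronic energy: the two values count as about the same. Now switch the solvent: the barrier, counted from the reactant at its lowest located minimum, moves by 0.3 kcal/mol on the way from the gas phase into a conductor-like polarizable continuum model of toluene, at B3LYP-D3(BJ)/def2-SVP, in electronic energy: the two values count as about the same. With the remaining model, the barrier, counted from the reactant at its lowest located minimum, moves by 0.3 kcal/mol on the way from the gas phase into the SMD (solvation model based on density) continuum model of toluene, at B3LYP-D3(BJ)/def2-SVP, in electronic energy: the two values count as about the same.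

Where does the step lead? The path ends with a reaction energy of -1.8 kcal/mol in electronic energy between the minima at the two ends of the path at ωB97M-V/def2-TZVP//B3LYP-D3(BJ)/def2-SVP in the gas phase. The same two minima show a reaction energy of -7.3 kcal/mol in electronic energy between the minima at the two ends of the path at B3LYP-D3(BJ)/def2-SVP in the gas phase. The separate molecules show a reaction energy of 1.9 kcal/mol in electronic energy between the separate, relaxed molecules of the two sides at ωB97M-V/def2-TZVP//B3LYP-D3(BJ)/def2-SVP in the gas phase. The blind forecast of -16.0 kcal/mol for the reaction energy in electronic energy between the separate, relaxed molecules of the two sides at ωB97M-V/def2-TZVP//B3LYP-D3(BJ)/def2-SVP in the gas phase proved 17.9 kcal/mol too low.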